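`CNC(=O)[C@H:9]([CH2:6][CH:1]=[CH2:5])[CH:3]=[CH2:7]`

At the saddle point the reacting atoms C9, C3, C7, C5, C1 and C6 form a ring of six atoms, and the calculation finds this ring in a boat shape, with the amide carbonyl s-cis to the developing C9-C3 double bond. The reactant `CNC(=O)[C@H:9]([CH2:6][CH:1]=[CH2:5])[CH:3]=[CH2:7]` carries on C9 three carbon groups: the methylamide carbonyl, a vinyl group made of C3 and C7, and an allyl group made of C6, C1 and C5. The two terminal methylene carbons, C7 and C5, are not bonded in the reactant. In the product `CNC(=O)/[CH:9]=[CH:3]\[CH2:7][CH2:5][CH:1]=[CH2:6]` they are joined. Reading the two drawings against each other gives the whole set of changes. C5-C7 forms. C6-C9 breaks. C1-C6 rises to a double bond, and C9-C3 rises to a double bond. C5-C1 drops to a single bond, and C3-C7 drops to a single bond. The count of double and single bonds between carbon atoms is therefore equal on the two sides; what differs is their position. In the product the double bond of C9 and C3 stands next to the amide carbonyl, while the double bond of C1 and C6 ends the chain.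

Two questions are open at this point. How high does the saddle point lie above the reactant? And how does the product compare in energy with the reactant? A convention is needed for any answer: the level is B3LYP-D3(BJ)/def2-SVP in the gas phase and the energies are given in electronic energy, unless something else is named; a barrier is counted from the reactant at its lowest located minimum. The geometry's own level yields a 37.2 kcal/mol barrier in electronic energy above the reactant at its lowest located minimum at B3LYP-D3(BJ)/def2-SVP in the gas phase. For the balance of the step the same calculation has a reaction energy in electronic energy between the separate, relaxed molecules of the two sides at B3LYP-D3(BJ)/def2-SVP in the gas phase that comes to -1.3 kcal/mol.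

What do other levels give as single points on the structures optimised in this way? The nearest in name omits the dispersion term, and there the result is a 40.0 kcal/mol barrier in electronic energy above the reactant at its lowest located minimum at B3LYP/def2-SVP//B3LYP-D3(BJ)/def2-SVP in the gas phase. As for the term itself, at B3LYP-D3(BJ)/def2-SVP, in electronic energy, the D3(BJ) dispersion term lowers the barrier, counted from the reactant at its lowest located minimum, by 2.7 kcal/mol. The balance of the step is then a reaction energy in electronic energy between the separate, relaxed molecules of the two sides at B3LYP/def2-SVP//B3LYP-D3(BJ)/def2-SVP in the gas phase that comes to -2.5 kcal/mol.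

Next the basis set is exchanged, which leads to a 37.2 kcal/mol barrier in electronic energy above the reactant at its lowest located minimum at B3LYP-D3(BJ)/6-31G(d)//B3LYP-D3(BJ)/def2-SVP in the gas phase. In terms of the shift, going from B3LYP-D3(BJ)/def2-SVP to B3LYP-D3(BJ)/6-31G(d)//B3LYP-D3(BJ)/def2-SVP, in electronic energy in the gas phase, moves the barrier, counted from the reactant at its lowest located minimum, by 0.0 kcal/mol, which counts as about the same. The product side appears with a reaction energy in electronic energy between the separate, relaxed molecules of the two sides at B3LYP-D3(BJ)/6-31G(d)//B3LYP-D3(BJ)/def2-SVP in the gas phase that comes to -1.2 kcal/mol.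

The two remaining levels differ from the geometry's own level in both parts of their names. One of them produces a 43.1 kcal/mol barrier in electronic energy above the reactant at its lowest located minimum at M06-2X/6-311+G(d,p)//B3LYP-D3(BJ)/def2-SVP in the gas phase. Set against the starting value, going from B3LYP-D3(BJ)/def2-SVP to M06-2X/6-311+G(d,p)//B3LYP-D3(BJ)/def2-SVP, in electronic energy in the gas phase, raises the barrier, counted from the reactant at its lowest located minimum, by 5.9 kcal/mol. Its single points also provide a reaction energy in electronic energy between the separate, relaxed molecules of the two sides at M06-2X/6-311+G(d,p)//B3LYP-D3(BJ)/def2-SVP in the gas phase that comes to 0.2 kcal/mol. The other level arrives at a 45.5 kcal/mol barrier in electronic energy above the reactant at its lowest located minimum at ωB97X-D/6-311+G(d,p)//B3LYP-D3(BJ)/def2-SVP in the gas phase. For this pair of levels, going from B3LYP-D3(BJ)/def2-SVP to ωB97X-D/6-311+G(d,p)//B3LYP-D3(BJ)/def2-SVP, in electronic energy in the gas phase, raises the barrier, counted from the reactant at its lowest located minimum, by 8.2 kcal/mol. The step closes there with a reaction energy in electronic energy between the separate, relaxed molecules of the two sides at ωB97X-D/6-311+G(d,p)//B3LYP-D3(BJ)/def2-SVP in the gas phase that comes to -0.3 kcal/mol.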